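`COc1ccc([C:4]2=[CH:5][C:3](=O)[C@H:7]2C)cc1`

The question is what happens to the opening of a four-membered ring when the group on C4 is exchanged. The single change is that group: 4-methoxyphenyl in `COc1ccc([C:4]2=[CH:5][C:3](=O)[C@H:7]2C)cc1`, pentafluorophenyl in `C[C@@H:7]1[C:3](=O)[CH:5]=[C:4]1c1c(F)c(F)c(F)c(F)c1F`. The first group carries a methoxy group on the ring position opposite C4, and the second carries fluorine on all five free ring positions. Everything else in the two molecules is the same.

The step, drawn for the 4-methoxyphenyl member, is `COc1ccc([C:4]2=[CH:5][C:3](=O)[C@H:7]2C)cc1>>COc1ccc(/[C:4]([CH:5]=[C:3]=O)=[CH:7]/C)cc1`, and the pentafluorophenyl member takes the same course. The ring consists of C3, C5, C4 and C7. C3 carries the carbonyl oxygen, and C7 carries the methyl group. C3-C7 breaks. C3-C5 rises to a double bond, C4-C7 rises to a double bond, and C5-C4 drops to a single bond. In the product the ring is gone, and a chain runs from C7 through C4 and C5 to C3, where C3 has double bonds to both C5 and oxygen.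

The varied group therefore stands on no end of the breaking bond. It stands next to one: C4 is bonded to C7. Three questions are open. How high is the barrier in each member? How long is C3-C7 at each transition state, and how far has it come? Where does each member end, counted from its own reactant?

Throughout, read every energy as electronic energy at ωB97M-V/def2-TZVP on geometries from B3LYP-D3(BJ)/def2-SVP in the gas phase unless the sentence names something else, and every barrier as measured from the reactant at its lowest located minimum. With the group on C4 exchanged, from the pentafluorophenyl member to the 4-methoxyphenyl member the barrier in electronic energy above the reactant at its lowest located minimum at ωB97M-V/def2-TZVP//B3LYP-D3(BJ)/def2-SVP in the gas phase goes down by 2.2 kcal/mol, from 33.7 kcal/mol to 31.5 kcal/mol.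

Now the transition states, and the bond to ask about is C3-C7, which breaks in both members. The bond orders are of Wiberg's kind, in the IAO basis, at B3LYP-D3(BJ)/def2-SVP. At the saddle point of this ring opening, the two members are about the same in the C3-C7 distance and the share of its change in bond order that C3-C7 has made, all at the transition state.

Next comes the end of the step, where each member has its open chain with the aryl group still on C4. Here the reaction energy in electronic energy between the reactant and the product, each at its lowest located minimum at ωB97M-V/def2-TZVP//B3LYP-D3(BJ)/def2-SVP in the gas phase for the pentafluorophenyl member, 1.3 kcal/mol, is lower than that for the 4-methoxyphenyl member, 3.4 kcal/mol.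

The level used for the geometries has its own pair of barriers: the barrier in electronic energy above the reactant at its lowest located minimum at B3LYP-D3(BJ)/def2-SVP in the gas phase for the pentafluorophenyl member, 30.7 kcal/mol, is higher than that for the 4-methoxyphenyl member, 28.6 kcal/mol.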